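The azine `[cH:11]1[cH:1][n:3][n:2][cH:7][n:5]1` is a six-membered ring of three carbon atoms and three nitrogen atoms, labelled around the ring as C11, C1, N3, N2, C7, N5. C1 carries one hydrogen and has a nitrogen neighbour, N3, and a carbon neighbour, C11. C7 also carries one hydrogen, and both of its ring neighbours, N2 and N5, are nitrogen atoms. Two ring atoms separate C1 from C7 on either side of the ring. The alkene `O=[N+]([O-])/[CH:4]=[CH:9]/C(F)(F)F` has its double bond between C4 and C9: C4 bears the nitro group, C9 bears the trifluoromethyl group, and each of the two also carries one hydrogen. The reaction as drawn is `[cH:11]1[cH:1][n:3][n:2][cH:7][n:5]1.O=[N+]([O-])/[CH:4]=[CH:9]/C(F)(F)F>>O=[N+]([O-])[C@H:4]1[C@H:1]2[CH:11]=[N:5][C@H:7]([N:2]=[N:3]2)[C@@H:9]1C(F)(F)F`. The step drawn here, read from left to right, is a Diels-Alder reaction of an azine with an alkene.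

Two bonds form, C1-C4 and C7-C9. In the drawn product the carbon bearing the nitro group is bonded to C1, and the carbon bearing the trifluoromethyl group is bonded to C7. C1 and C7 are then joined by three bridges of two atoms each: N3 and N2, C11 and N5, C4 and C9. C4-C9 drops to a single bond. N3-N2 rises to a double bond. C11-N5 rises to a double bond. C1-N3 drops to a single bond, and the same goes for N2-C7, C11-C1 and C7-N5.

Energies and bond orders come next. The level here is B3LYP-D3(BJ)/def2-SVP in the gas phase and the kind of energy electronic energy, save where another is named; a barrier is measured from the complex of the two partners. By bond order is meant the Wiberg bond order in the IAO basis, by charge the IAO charge. The pairs of atoms to watch on the path are C1 with C4 and C7 with C9. 5% into the stretch of the path in which the bonds change, the electronic energy at B3LYP-D3(BJ)/def2-SVP in the gas phase stands at 10.5 kcal/mol above the complex of the two partners; C1-C4 is 2.65 Å long (bond order 0.05), C7-C9 is 2.59 Å long (0.06). Where along this stretch does the transition state lie? The transition state lies at 54% of the stretch of the path in which the bonds change. How far have the two forming bonds come at that point? Early or late is judged here by the bond orders: on average the two forming bonds have come 42% of their way at the transition state (early under 40%, late over 60%), which makes it central; the place on the way, in per cent of the stretch, is a second measure. And how high does the transition state stand? The climb comes out as a barrier in electronic energy above the complex of the two partners at B3LYP-D3(BJ)/def2-SVP in the gas phase that comes to 22.8 kcal/mol. Beside it stands a barrier in electronic energy above the complex of the two partners at ωB97M-V/def2-TZVP//B3LYP-D3(BJ)/def2-SVP in the gas phase that comes to 24.9 kcal/mol. The path has a single stage.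

The bonds to look at on the other side of the barrier remain C1-C4 and C7-C9. 99% into the stretch of the path in which the bonds change, the electronic energy at B3LYP-D3(BJ)/def2-SVP in the gas phase stands at 3.5 kcal/mol below the complex of the two partners; C1-C4 is 1.66 Å long (bond order 0.88), C7-C9 is 1.65 Å long (0.89). At 99% of that stretch the path is not yet at its end: the energy there lies 6.6 kcal/mol above the minimum at the product end of the path. The whole step has a reaction energy of -10.1 kcal/mol in electronic energy between the minima at the two ends of the path at B3LYP-D3(BJ)/def2-SVP in the gas phase. For steps of this kind the more reliable ωB97M-V/def2-TZVP puts the reaction energy about 6 kcal/mol lower than B3LYP-D3(BJ)/def2-SVP does, which would make it about -16 kcal/mol for this step.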